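How far along its path does the saddle point of this step lie, and does it go with the other steps of its class?

Let us begin at the reactant end of the path, before any bond has started to change, with the molecule `C/[CH:3]=[CH:7]/[CH2:6][SiH2:1]c1cccc(F)c1`. Read it from the left. A methyl group and one hydrogen sit on C3, and C3 is joined by a double bond to C7, which bears one hydrogen. C7 is joined to the methylene carbon C6, and C6 is joined to the silicon atom Si1. Si1 carries two hydrogens and a benzene ring, and that ring bears a fluorine atom at a meta position. The whole step, with its labels, runs as `C/[CH:3]=[CH:7]/[CH2:6][SiH2:1]c1cccc(F)c1>>C[C@@H:3]([CH:7]=[CH2:6])[SiH2:1]c1cccc(F)c1`. As drawn, from left to right, this step is a 1,3-silyl shift of an allylsilane.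

Now let us go through the changes one bond at a time. Two bonds change at silicon. Si1-C3 forms, which joins silicon to the carbon bearing the methyl group. Si1-C6 breaks, which takes silicon off the methylene carbon. Two further bonds change between the carbons: C6-C7 rises to a double bond, and C7-C3 drops to a single bond. The three carbons C3, C7 and C6 stay joined in the same sequence, with the methyl group still on C3. The two hydrogens and the fluorinated benzene ring stay on Si1, so the silicon group moves as one unit from one end of the three-carbon chain to the other.

Look next at what the two ends of that chain bear. C6 carries two hydrogens and no carbon substituent, and in the product it is the terminal carbon of a vinyl group. C3 carries the methyl group in both structures. In the product, C3 bears four different substituents: the methyl group, a hydrogen, Si1 and C7. It is therefore a stereocentre, and the product is drawn as one configuration at that carbon.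

So the silicon group starts on an unsubstituted methylene end and finishes on a methyl-bearing carbon. The question is then how far Si1-C3 and Si1-C6 have each come at the top of the path.

At B3LYP-D3(BJ)/def2-SVP in the gas phase: electronic energies, counted from the minimum at the reactant end of the path; a bond's progress is the share made of its change in Wiberg bond order between the path's two ends. 51.3 kcal/mol up to the saddle point, +4.0 kcal/mol from end to end of the path. At the saddle point Si1-C3 measures 2.33 Å (bond order 0.26) and Si1-C6 measures 2.34 Å (bond order 0.25). On the mean the two forming and breaking bonds have come 51% of their way at the saddle point; the 45 steps of its class computed alike show a median of 52%, eight of ten between 50% and 54%: this step lies at the lower edge of that span, within a point of its end. Cut in two at their median reaction energy, +4.2 kcal/mol, these steps part so: the less uphill half has its saddle points at a median of 51%, the other half at 53%: in this class the bonds have come less far at the saddle points of the less uphill steps; this step is of the less uphill half. Its class beside two others computed alike, in the order of their median reaction energies; each gives that median and the median of how far the bonds have come at the saddle points: a diimide reduction of an alkyne, 68 steps: -89.5 kcal/mol, 15%; a [2,3]-sigmatropic rearrangement of an allylic sulfoxide or selenoxide (the Mislow-Evans type), 43 steps: -10.6 kcal/mol, 45%; this step's class, 45 steps: +4.2 kcal/mol, 52%. Of every 100 steps of this step's class 0 have the bond in Si1-C3's place further along at the saddle point, 100 the one in Si1-C6's place, and in 0 the two are level or no call can be made; in this step Si1-C6 is the further along. In this step's class the bonds have come within 2 points of the class's median in eight of ten or more of the steps: so much to allow for on a next step of the class; less far the less uphill that next step is. At the more reliable ωB97M-V/def2-TZVP the median reaction energy for the [2,3]-sigmatropic rearrangement of an allylic sulfoxide or selenoxide would be about -2 kcal/mol in place of -10.6 kcal/mol. By experiment, the equilibrium between an allylic sulfoxide and its sulfenate usually lies on the side of the sulfoxide.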